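The trimethylsilyl member is drawn as `CO[C:9](=[CH2:3])[O:2][CH2:8][C:1]([Si](C)(C)C)=[CH2:6]>>CO[C:9]([CH2:3][CH2:6][C:1]([Si](C)(C)C)=[CH2:8])=[O:2]`, and the ethyl member runs from `CC[C:1](=[CH2:6])[CH2:8][O:2][C:9](OC)=[CH2:3]` to `[CH2:8]=[C:1](CC)[CH2:6][CH2:3][C:9](=[O:2])OC`. The two differ in one group, the one on C1. In both reactants C1 stands between C6 and C8, the two ends of the allyl unit, and each of these ends is a reacting atom: C3-C6 forms and O2-C8 breaks. The varied group therefore sits next to both atoms that change their bonding partner. C3 is a methylene end on C9, which also carries O2 and the methoxy group. C9-O2 rises to a double bond, C3-C9 drops to a single bond, C8-C1 rises to a double bond and C1-C6 drops to a single bond.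

From these structures the forecaster reasoned that the group on C1 would act mainly on a carbon passing from a doubly bonded centre into the middle of a delocalized three-carbon array. An ethyl group should stabilize the starting alkene, and part of that stabilization should be lost on delocalizing the pi bond. A trimethylsilyl group would contribute less to the starting alkene, and it should stabilize the partly radical-like allyl array through its polarizable carbon-silicon bonds. The forecaster concluded that the trimethylsilyl member would have the lower barrier, and it guessed the size of the gap.

The level is ωB97M-V/def2-TZVP//B3LYP-D3(BJ)/def2-SVP in the gas phase, the energies are given in electronic energy and a barrier is counted from the reactant at its lowest located minimum, unless something else is named. On the order of the two members, the blind forecast that the trimethylsilyl member would have the lower barrier holds: the barrier in electronic energy above the reactant at its lowest located minimum at ωB97M-V/def2-TZVP//B3LYP-D3(BJ)/def2-SVP in the gas phase for the ethyl member, 25.2 kcal/mol, is higher than that for the trimethylsilyl member, 24.1 kcal/mol. The blind forecast of 1.5 kcal/mol for the gap by which the trimethylsilyl member would lie below the other, both barriers taken in electronic energy above the reactant at its lowest located minimum at ωB97M-V/def2-TZVP//B3LYP-D3(BJ)/def2-SVP in the gas phase, came out 0.4 kcal/mol too large, which counts as a hit. In the calculation, the barrier in electronic energy above the reactant at its lowest located minimum at ωB97M-V/def2-TZVP//B3LYP-D3(BJ)/def2-SVP in the gas phase of the ethyl member lies 1.1 kcal/mol above that of the trimethylsilyl member.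

The saddle points come next, and the bond orders are of Wiberg's kind, in the IAO basis and the charges are IAO charges, at B3LYP-D3(BJ)/def2-SVP. The bond to ask about now is O2-C8, at the allyl end that parts from oxygen. The calculation has O2-C8 measuring 1.83 Å at the transition state of the trimethylsilyl member, beside O2-C8 measuring 1.86 Å at the transition state of the ethyl member. The new bond at the other allyl end is the next question, and the optimised structures have C3-C6 measuring 2.43 Å at the transition state of the trimethylsilyl member, beside C3-C6 measuring 2.46 Å at the transition state of the ethyl member. At the transition state of the ethyl member, O2-C8 is further along than C3-C6. Along the path, the transition state is early in both members.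

The two allyl ends also carry charge. The trimethylsilyl member has -0.09 e on C8 at the transition state of the trimethylsilyl member and -0.21 e on C6. The ethyl member has -0.11 e on C8 at the transition state of the ethyl member and -0.23 e on C6. On the other side of the ring, the two members are about the same in the charge on C3 and the charge on O2, all at the transition state.

The step ends in the ester products, and there the reaction energy in electronic energy between the reactant and the product, each at its lowest located minimum at ωB97M-V/def2-TZVP//B3LYP-D3(BJ)/def2-SVP in the gas phase for the trimethylsilyl member, -35.5 kcal/mol, is higher than that for the ethyl member, -36.9 kcal/mol. For the barriers at the geometry's own method, the barrier in electronic energy above the reactant at its lowest located minimum at B3LYP-D3(BJ)/def2-SVP in the gas phase for the trimethylsilyl member, 19.9 kcal/mol, is lower than that for the ethyl member, 21.2 kcal/mol.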